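`CCC[c:9]1[n:7][n:4][n:6](C)[n:2]1`

The question is what the barrier to losing dinitrogen does when the propyl group on C9 of a methylated ring of one carbon and four nitrogens gives way to a 1,3-dioxolan-2-yl group. In `CCC[c:9]1[n:7][n:4][n:6](C)[n:2]1` the ring runs C9, N7, N4, N6, N2, with the methyl group on N6 and the propyl group on C9. In `C[n:6]1[n:4][n:7][c:9](C2OCCO2)[n:2]1` the ring and the methyl group are the same, and C9 carries a five-membered ring whose carbon next to C9 bears two oxygens. The propyl member reacts as drawn in `CCC[c:9]1[n:7][n:4][n:6](C)[n:2]1>>CCC[C:9]#[N+:2][N-:6]C.[N:7]#[N:4]`. C9-N7 breaks and N6-N4 breaks, N4 and N7 leave as dinitrogen, and C9 ends triply bound to N2. The group that differs sits directly on C9, an atom that loses a bond in this step.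

The forecaster expected C9 to carry partial positive character at the transition state. It reasoned that the propyl group would push electron density into C9 through its sigma bonds. The forecaster reasoned that the two oxygens would leave only an inductive pull through the carbon next to C9. That pull should destabilize the positive character at C9 and should slightly stabilize the reactant. The forecaster expected the propyl member to have the lower barrier. The forecaster reasoned that the effect would pass through one saturated carbon and guessed a definite gap from that.

The level is ωB97M-V/def2-TZVP//B3LYP-D3(BJ)/def2-SVP in the gas phase and the energies are given in electronic energy, unless something else is named; a barrier is counted from the minimum at the reactant end of the path. On the order of the two members, the blind forecast that the propyl member would have the lower barrier holds: the barrier in electronic energy above the minimum at the reactant end of the path at ωB97M-V/def2-TZVP//B3LYP-D3(BJ)/def2-SVP in the gas phase for the propyl member, 50.7 kcal/mol, is lower than that for the 1,3-dioxolan-2-yl member, 52.0 kcal/mol. In the calculation, the barrier in electronic energy above the minimum at the reactant end of the path at ωB97M-V/def2-TZVP//B3LYP-D3(BJ)/def2-SVP in the gas phase of the 1,3-dioxolan-2-yl member lies 1.3 kcal/mol above that of the propyl member. The blind forecast of 1.5 kcal/mol for the gap by which the propyl member would lie below the other, both barriers taken in electronic energy above the minimum at the reactant end of the path at ωB97M-V/def2-TZVP//B3LYP-D3(BJ)/def2-SVP in the gas phase, came out 0.2 kcal/mol too large, which counts as a hit.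

Now the two transition states, atom by atom. For what follows, the bond orders are of Wiberg's kind, in the IAO basis and the charges are IAO charges, at B3LYP-D3(BJ)/def2-SVP. The atom that bears the changed group comes next. The charge on C9 at the transition state of the 1,3-dioxolan-2-yl member, 0.05 e, is more negative than that at the transition state of the propyl member, 0.10 e. At N7, the partner of C9 in the breaking bond, the propyl member shows -0.07 e on N7 at the transition state of the propyl member, and the 1,3-dioxolan-2-yl member shows -0.05 e on N7 at the transition state of the 1,3-dioxolan-2-yl member. The two breaking bonds and the atoms of the second one are the next thing to ask about. The two members are about the same in the share of its change in bond order that C9-N7 has made, the share of its change in bond order that N6-N4 has made, the charge on N6 and the charge on N4, all at the transition state. As for the place of the saddle point on the path, the transition state is late in both members. For the end of the step, the reaction energy in electronic energy between the minima at the two ends of the path at ωB97M-V/def2-TZVP//B3LYP-D3(BJ)/def2-SVP in the gas phase for the propyl member, 25.8 kcal/mol, and that for the 1,3-dioxolan-2-yl member, 25.6 kcal/mol, are about the same.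

A second pair of barriers closes the answer. The propyl member has a barrier of 43.9 kcal/mol in electronic energy above the minimum at the reactant end of the path at B3LYP-D3(BJ)/def2-SVP in the gas phase for the propyl member. The 1,3-dioxolan-2-yl member has a barrier of 45.0 kcal/mol in electronic energy above the minimum at the reactant end of the path at B3LYP-D3(BJ)/def2-SVP in the gas phase for the 1,3-dioxolan-2-yl member.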